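Look at the board and read the step from left to right: `CC[C:3]1=[CH:7][CH:6]=[CH:5][C@@H:4]1[B:9](C)C>>CC[C:3]1=[CH:4][C@@H:5]([B:9](C)C)[CH:6]=[CH:7]1`. The forecaster pictured a bridged transition state with boron sitting over the edge between C4 and C5.

Before going on with that picture, read off what the drawing gives you. The ring has five carbons: C3, C4, C5, C6 and C7. The ethyl group is bonded to C3 on both sides of the arrow. The boron B9 carries two methyl groups, and it is bonded to C4 on the left and to C5 on the right. On the left, C3 and C7 are doubly bonded, and so are C5 and C6. On the right, C3 and C4 are doubly bonded, and so are C6 and C7. So B9-C4 breaks and B9-C5 forms. C4-C3 rises to a double bond and C6-C7 rises to a double bond, while C7-C3 drops to a single bond and C5-C6 drops to a single bond.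

The step drawn here, read from left to right, is a [1,5]-sigmatropic shift of a boryl group around a cyclopentadiene ring.

What would you look for at the saddle point, then? The forecaster reasoned that both boron-carbon distances should be stretched beyond a normal single bond. It reasoned that the breaking bond should be a little shorter than the forming one. The forecaster reasoned that the ethyl group on C3 would make the two ends of the path slightly inequivalent. The forecaster expected a central transition state.

And how high should the climb be? The forecaster argued that the empty p orbital on boron could accept electron density from the diene while both bonds were partly made. It reasoned that the bridged arrangement would be stabilised by this. It concluded that the barrier should be low, lower than for a hydrogen or alkyl shift on the same ring. Settle on your own estimate now, and keep the structures in front of you.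

Now to the calculation, and to the distances. Take the breaking bond. The path opens with a B9-C4 distance of 1.61 Å at the reactant end of the path, and the saddle point has a B9-C4 distance of 1.78 Å at the transition state. The forecast of 1.88 Å for B9-C4 is 0.10 Å longer than the calculated value and counts as a hit.

Now the forming bond. The path closes with a B9-C5 distance of 1.61 Å at the product end of the path, and the saddle point has a B9-C5 distance of 1.77 Å at the transition state. The forecast of 1.93 Å for B9-C5 is 0.16 Å longer than the calculated value. B9-C5 at the transition state, 1.77 Å, and B9-C4, 1.78 Å, are about the same.

How far have the bonds come at that point? By bond order is meant the Wiberg bond order in the IAO basis, by charge the IAO charge, at B3LYP-D3(BJ)/def2-SVP. At the saddle point you find B9-C5 with a bond order of 0.55 at the transition state and B9-C4 with a bond order of 0.54. On average the two forming and breaking bonds stand at 51% of their change in bond order. Alongside that stands a synchronicity of 0.90 at the transition state. On the look of this saddle point: the blind forecast that the transition state would be central holds: this is a central transition state.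

What about the ring? Among its bonds the optimised structure has C4-C3 with a bond order of 1.27 at the transition state and C6-C7 with a bond order of 1.46. The other pair comes in as C5-C6 with a bond order of 1.28 and C7-C3 with a bond order of 1.40.

And the charges? Set B9 with a charge of 0.33 e at the reactant end of the path beside B9 with a charge of 0.27 e at the transition state. Do the same with C4 with a charge of -0.24 e at the reactant end of the path and C4 with a charge of -0.20 e at the transition state. Finish the set with C5 with a charge of -0.15 e at the reactant end of the path and C5 with a charge of -0.20 e at the transition state.

That leaves the height of the climb. The level is PBE0-D3(BJ)/def2-SVP//B3LYP-D3(BJ)/def2-SVP in the gas phase and the energies are given in electronic energy with zero-point energy, unless something else is named; a barrier is counted from the minimum at the reactant end of the path. Does a continuum medium move anything? Going from the gas phase to the SMD (solvation model based on density) continuum model of toluene at B3LYP-D3(BJ)/def2-SVP, in electronic energy, moves the barrier, counted from the reactant at its lowest located minimum, by 0.0 kcal/mol, which counts as about the same. Going from the gas phase to the SMD (solvation model based on density) continuum model of acetonitrile at B3LYP-D3(BJ)/def2-SVP, in electronic energy, moves the barrier, counted from the reactant at its lowest located minimum, by 0.2 kcal/mol, which counts as about the same. And what do you get from one method to the next? Keeping the structures of the saddle point and of the minima on both sides as B3LYP-D3(BJ)/def2-SVP gave them, the barrier in electronic energy with zero-point energy above the minimum at the reactant end of the path in the gas phase is 3.4 kcal/mol at B3LYP-D3(BJ)/def2-SVP, 3.1 kcal/mol at B3LYP/6-31G(d), 2.1 kcal/mol at M06-2X/def2-TZVP, 3.6 kcal/mol at ωB97X-D/6-311+G(d,p) and 0.6 kcal/mol at PBE0-D3(BJ)/def2-SVP. The blind forecast of 12.0 kcal/mol for the barrier in electronic energy with zero-point energy above the minimum at the reactant end of the path at PBE0-D3(BJ)/def2-SVP//B3LYP-D3(BJ)/def2-SVP in the gas phase lies 11.4 kcal/mol over the calculated value.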